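`C[CH:3]([O:4]N)[CH2:7][NH:1]N`

The ring of four atoms in which the bonds change, C3, O4, C7 and N1, stands at the saddle point of the step `C[CH:3]([O:4]N)[CH2:7][NH:1]N>>C[CH:3]([NH:1]N)[CH2:7][O:4]N`. In this step a carbon-nitrogen bond forms, a carbon-oxygen bond forms, a carbon-nitrogen bond breaks and a carbon-oxygen bond breaks; the steps of its class, steps that start from one molecule, taken from two public data sets and computed anew, all share this pattern of bonds between the same elements. Membership goes by the changing bonds and by which of them share an atom, not by what else the molecule bears; the largest member has 9 non-hydrogen atoms. The reactant is an open chain of three carbons, and it carries no formal charge. The middle carbon, C3, bears a methyl group, one hydrogen, the methylene carbon C7 and O4. O4 has two neighbours, C3 and the nitrogen of a terminal amino group. C7 bears two hydrogens and N1. N1 bears one hydrogen and a second nitrogen, that of another terminal amino group. The reacting carbons C3 and C7 are bonded to each other in the reactant, and O4 and N1 share no bond. C3-O4 breaks and C7-N1 breaks; C3-N1 forms and C7-O4 forms. The product `C[CH:3]([CH2:7][O:4]N)[NH:1]N` is an isomer of the reactant, also uncharged as drawn: C3, the carbon with the methyl group, now bears N1 in place of O4, and C7, the methylene carbon, now bears O4 in place of N1. N1 now has C3, one hydrogen and its amino nitrogen as neighbours, and O4 has C7 and its amino nitrogen. The two barriers are taken from the minimum at the reactant end of the path; one level serves throughout, B3LYP-D3(BJ)/def2-SVP, for geometries and harmonic frequencies too; free energies are for an ideal gas at 1 atm, 298.15 K; in this class one molecule passes through the saddle point. Zero-point energy, thermal enthalpy and entropy all change on the way up; the first two changes, and minus the temperature times the third, make the electronic barrier a free energy of activation. In electronic energy the barrier is 83.7 kcal/mol, in free energy 79.6 kcal/mol: this step's correction comes to -4.1 kcal/mol. The entropy term alone comes to -0.3 kcal/mol: a single molecule keeps its translation and nearly all its rotation on the way to the saddle point. The class is counted over 104 steps: their median correction is -4.1 kcal/mol, and four in five of them fall between -5.5 kcal/mol and -2.4 kcal/mol; the step told here lies inside that range. With only the electronic barrier of a further step in hand: take off 4.1 kcal/mol, keep 1.7 kcal/mol as margin; at least four of five counted steps lay inside. Here: 79.6 kcal/mol with the median correction, 79.6 kcal/mol by the calculation: 0.0 kcal/mol apart, inside the margin.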